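`C[C:10](=[O:9])[C:1](c1ncco1)=[C:2]=[O:7].C[C:5](C(F)(F)F)=[O:6]>>C[C:10]1=[C:1](c2ncco2)[C:2](=[O:7])[O:6][C@@:5](C)(C(F)(F)F)[O:9]1`

`C[C:10](=[O:9])[C:1](c1ccccn1)=[C:2]=[O:7].C[C:5](C(F)(F)F)=[O:6]>>C[C:10]1=[C:1](c2ccccn2)[C:2](=[O:7])[O:6][C@:5](C)(C(F)(F)F)[O:9]1`

The pair shown is made of two reactions of a single class: from left to right as drawn, a [4+2] cycloaddition of an alpha-oxoketene with a carbonyl compound to a 1,3-dioxin-4-one each time.

Apart from the opposite configurations drawn at C5, which are arbitrary because each reaction gives both mirror images of its product, one thing separates the two drawings: the ring on C1, an oxazol-2-yl group in the oxazol-2-yl member and a 2-pyridyl group in the 2-pyridyl member. On the left-hand side of each reaction stand two separate molecules. One is the alpha-oxoketene: C1 carries that ring, an acetyl group through its carbonyl carbon C10, whose oxygen is O9, and the ketene carbon C2, which ends in O7. The other is a ketone, with a methyl group and a trifluoromethyl group on its carbonyl carbon C5 and with O6 as its carbonyl oxygen. On the right-hand side stands one molecule, built around a new six-membered ring. It has two bonds that the left-hand side lacks, the same two in both members: O9-C5 and C2-O6. No atoms part company, but three drawn double bonds are gone as double bonds: C5-O6 drops to a single bond, O9-C10 drops to a single bond, and C1-C2 drops to a single bond. C10-C1 rises to a double bond. The changed group sits on C1 on both sides of each reaction, and C1 is itself an atom whose bonds change, through C10-C1 and C1-C2. One end of the new bond C2-O6 is the neighbouring atom C2; one end of the new bond O9-C5 is O9, two bonds from C1 by way of C10.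

The four numbers rest on the structures optimised in the gas phase; what is compared throughout is the electronic reaction energy at B3LYP-D3(BJ)/def2-SVP; one definition serves both members: right-hand side less left-hand side, taken between the separate, relaxed molecules of the two sides; reaction energies are ranked with their signs, the more negative being the lower, and not ranked at 1.0 kcal/mol or less apart.

Taken in the gas phase, the reaction energy is -32.8 kcal/mol in the oxazol-2-yl member's case and -30.8 kcal/mol in the 2-pyridyl member's: the oxazol-2-yl member is lower in reaction energy by 2.0 kcal/mol.

The oxazol-2-yl member has a reaction energy of -31.5 kcal/mol in a conductor-like polarizable continuum model of acetonitrile, the 2-pyridyl member one of -28.4 kcal/mol; the oxazol-2-yl member's reaction energy is the lower of the two, by 3.1 kcal/mol.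

Subtracting the oxazol-2-yl member's reaction energy from the 2-pyridyl member's gives the energy of a formal exchange: the 2-pyridyl member's reaction forwards, the oxazol-2-yl member's backwards.

As the medium changes, the oxazol-2-yl member's reaction energy shifts by +1.3 kcal/mol, the 2-pyridyl member's by +2.4 kcal/mol; the difference was +2.0 kcal/mol and becomes +3.1 kcal/mol: a change of 1.1 kcal/mol.

For this class the count runs over 824 pairs, which draw on 468 reactions: the median shift of a reaction energy is 1.7 kcal/mol in size, the median change of a difference 0.5 kcal/mol; eight in ten differences change by 1.1 kcal/mol or less; a lower member is named in the gas phase in 551 pairs; in the conductor-like model of acetonitrile that member stays lower in 502, gives way in 1, and the call is too close in 48; this pair is part of that count.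

In the case of one more pair from this class, take the difference in the conductor-like model of acetonitrile to be its value in the gas phase: within 1.1 kcal/mol of that value eight times out of ten; in 502 of the 551 ranked pairs the lower member stays the same; the 0.5 kcal/mol of a difference compares with 1.7 kcal/mol for a reaction energy on its own: at least double; the counts compare one setting with the other and give no verdict on the continuum model.

For this pair the rule is off by 1.1 kcal/mol, a miss within the 1.1 kcal/mol that covers eight pairs in ten; and the oxazol-2-yl member keeps the lower reaction energy from the gas phase to the conductor-like model of acetonitrile.

How often such an estimate holds was counted on some computed cases of the class; for further cases it may hold less often.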